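`C=C(C)[C:2](=O)[C:1](=[O:4])[O:9]O`

Let us begin with what is drawn on the board. C1 carries two oxygens: O4, double-bonded, and O9, the inner oxygen of a peroxy group. C2, bonded to C1, is a ketone carbon, and it also bears an isopropenyl group. The change we want to follow is `C=C(C)[C:2](=O)[C:1](=[O:4])[O:9]O>>[O+:4]#[C-:1].C=C(C)[C:2](=O)[O:9]O`.

Reading the two sides against each other, C2-O9 forms, C1-C2 breaks and C1-O9 breaks. C1 leaves with O4 as carbon monoxide, and C1-O4 rises to a triple bond. So one oxygen has to pass from a carbon to its neighbour.

What should we expect from these structures? The forecaster reasoned that C1-O9 would be the weaker of the two breaking bonds. It reasoned that O9 would have to swing into a bridging position before C2-O9 could form, so C1-O9 should lengthen first. One would expect C1-C2 to stay intact until O9 was largely attached to C2. The transition state should then lie roughly midway, with O9 bridging both carbons. The forecaster expected a single smooth stage through one transition state. The forecaster reasoned that bending O9 over to C2 would be the main cost at the barrier.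

Before we walk the path, we fix our conventions: energies are given in electronic energy at B3LYP-D3(BJ)/def2-SVP in the gas phase, unless something else is named, and a barrier is counted from the minimum at the reactant end of the path. Bond orders are Wiberg bond orders in the IAO basis. We keep our eye on O9 and its neighbours C1 and C2, and in the calculation at 1% of the stretch of the path in which the bonds change the electronic energy at B3LYP-D3(BJ)/def2-SVP in the gas phase is 15.8 kcal/mol above the minimum at the reactant end of the path, with C2-O9 at 2.30 Å (bond order 0.06), C1-C2 at 1.53 Å (0.89), C1-O9 at 1.41 Å (0.90).

Do the bonds change together or one after the other?

The blind forecast that C1-O9 would change before C1-C2 along the path holds: along the path C1-O9 changes before C1-C2. C1-O9 is half changed at 45% of the stretch of the path in which the bonds change; C2-O9 is half changed at 61% of that stretch. C1-C2 is half changed at 75% of that stretch. As for the shape of the whole path, the blind forecast that the path would run in one stage holds: along the path the bonds change in one stage.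

Back at the board, we mark C1-O9 and C2-O9 once more, and at 49% of the stretch of the path in which the bonds change the electronic energy at B3LYP-D3(BJ)/def2-SVP in the gas phase is 44.0 kcal/mol above the minimum at the reactant end of the path, with C2-O9 at 1.84 Å (bond order 0.35), C1-C2 at 1.52 Å (0.88), C1-O9 at 1.85 Å (0.46). At 49% of that stretch the path is not yet at its end: the energy there lies 47.6 kcal/mol above the minimum at the product end of the path. The calculation gives a -3.6 kcal/mol reaction energy in electronic energy between the minima at the two ends of the path at B3LYP-D3(BJ)/def2-SVP in the gas phase.

Where does the transition state lie?

The transition state comes at 57% of the stretch of the path in which the bonds change. The blind forecast that the transition state would be central holds: judged by how far the bond changes have come, the transition state is central. Now we compare the three bonds at that saddle point's own geometry. C1-O9 is further along than C2-O9 at the transition state, and C2-O9 is further along than C1-C2 at the transition state.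

How high is the saddle point?

What we find is a barrier in electronic energy above the minimum at the reactant end of the path at B3LYP-D3(BJ)/def2-SVP in the gas phase that comes to 46.6 kcal/mol. Beside it stands a barrier in electronic energy above the minimum at the reactant end of the path at ωB97M-V/def2-TZVP//B3LYP-D3(BJ)/def2-SVP in the gas phase that comes to 46.3 kcal/mol. The blind forecast of 38.0 kcal/mol for the barrier in electronic energy above the minimum at the reactant end of the path at B3LYP-D3(BJ)/def2-SVP in the gas phase was 8.6 kcal/mol too low.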